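`C/[CH:3]=[N:2]\[C:8](N)(O)[OH:6]`

The ring of atoms in which the bonds change is C3, N2, C8 and O6, four atoms at the saddle point, and the step as drawn is `C/[CH:3]=[N:2]\[C:8](N)(O)[OH:6]>>C[CH:3](/[N:2]=[C:8](\N)O)[OH:6]`. The steps of one class all share one pattern of changing bonds between the same elements; in this step a carbon-oxygen bond forms, a carbon-oxygen bond breaks, a carbon-nitrogen single bond becomes a double bond and a carbon-nitrogen double bond becomes a single bond; the members are steps that start from one molecule, taken from a public data set and computed anew. The sorting looks at the changing bonds and at which of them share an atom, at nothing beyond in the molecule; the members hold up to 9 non-hydrogen atoms. The reactant is an open-chain imine of seven non-hydrogen atoms. C3 carries a methyl group and one hydrogen and is double-bonded to N2. N2 has no hydrogen of its own; its other bond is a single bond to C8. C8 has four single bonds and no hydrogen: to N2, to an amino group, to a hydroxyl group without a label, and to O6, the oxygen of a second hydroxyl group. C3 and C8 flank N2, and O6 starts out on C8. In the step, the C8-O6 bond breaks and the C3-O6 bond forms. C3-N2 drops to a single bond, and C8-N2 rises to a double bond. New in the product: C3 is now a saturated carbon bearing O6 as a hydroxyl group beside its methyl group and hydrogen, and C8, double-bonded to N2, now bears only the amino group and the unlabelled hydroxyl group besides. In this class one molecule passes through the saddle point; its barriers here are measured from the minimum at the reactant end of the path, at B3LYP-D3(BJ)/def2-SVP, gas phase, on that level's own geometries and harmonic frequencies. To the electronic barrier is added the change in zero-point energy, the energy that a molecule's vibrations keep even at absolute zero. This step has an electronic barrier of 57.3 kcal/mol; with zero-point energy it stands at 56.0 kcal/mol: a correction of -1.3 kcal/mol. 66 of this class's steps give a median correction of -2.2 kcal/mol; their middle four fifths span -2.8 kcal/mol to -1.3 kcal/mol; the step told here lies at the upper end of that range. The rule to carry over: electronic barrier less 2.2 kcal/mol gives the barrier with zero-point energy, within 0.9 kcal/mol for at least four in five counted steps. Checked on this step itself: 55.1 kcal/mol from the rule, 56.0 kcal/mol from the calculation, a distance of 0.9 kcal/mol, inside the margin.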